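In `C[SiH:1](C)[CH2:2][C:5](C1CC1)=[O:4]`, silicon Si1 carries two methyl groups and one hydrogen and is bonded to the methylene carbon C2. C2 is joined to the carbonyl carbon C5, which also carries the oxygen O4 and a cyclopropyl ring. On the right-hand side stands `C[SiH:1](C)[O:4][C:5](C1CC1)=[CH2:2]`. As drawn, from left to right, this step is a 1,3-shift of a silyl group from carbon to oxygen. The molecule on the left is a ketone with silicon on the carbon next to the carbonyl group. The molecule on the right is a silyl enol ether, with a methylene end at C2. Si1-O4 is the new bond, and Si1-C2 is lost. C2-C5 rises to a double bond, and C5-O4 drops to a single bond. O4 has one partner on the left, C5, and two on the right, C5 and Si1. Among its carbon and silicon neighbours, C2 has Si1 and C5 on the left, and C5 alone on the right. Both levels are run on one set of geometries, from B3LYP-D3(BJ)/def2-SVP; the comparison is of electronic energies in the gas phase; each reaction energy is taken between the reactant and the product, each at its lowest located minimum. At B3LYP-D3(BJ)/def2-SVP this step's reaction energy is -5.2 kcal/mol; at ωB97M-V/def2-TZVP it is -6.6 kcal/mol; that is a shift of -1.4 kcal/mol. For this class (203 counted steps), the same change of level shifts the reaction energy by -1.8 kcal/mol in the median, by -2.6 kcal/mol to -0.4 kcal/mol in eight of ten; among those counted, this step lies inside that span. For a further step of this class, take 1.8 kcal/mol off its reaction energy at B3LYP-D3(BJ)/def2-SVP to estimate the one at ωB97M-V/def2-TZVP, give or take 1.4 kcal/mol, as far as that span reaches from the median; that margin is on the change of level alone. This step by the rule: -5.2 kcal/mol less 1.8 kcal/mol comes to -7.0 kcal/mol, where ωB97M-V/def2-TZVP gives -6.6 kcal/mol; the difference, 0.4 kcal/mol, is inside the margin.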